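`CC(=O)[N-:4][N+:2](C)=[CH2:7].CO[C:1](C)=[CH2:9]`

The forecaster thought first of polarity on seeing the two structures. It reasoned that the methoxy group on C1 would make C9 the nucleophilic end of the alkene, and that C1 would be the carbon best able to carry positive charge. The methylene carbon C7 was expected to be the electrophilic end of the other molecule. From this the forecaster inferred that the carbon-carbon contact should be the tighter of the two at the saddle point. The forecaster argued that the nitrogen-carbon contact would be kept long by the charge shift through the alkene, and that the substituents on C1 and on N4 would add to the delay. On the energy, the forecaster reasoned that an alkene of this kind should react readily with such a dipole, so that the climb from the complex was expected to be an easy one. With long forming bonds and a strongly exothermic reaction in mind, the forecaster concluded that the transition state should lie early on the path.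

The drawn structures set the frame for what follows. In the labelling used here, partner A is `[CH2:7]=[N+:2](C)[N-:4]C(C)=O`, which bears N2, N4 and C7, and partner B is `[CH2:9]=[C:1](C)OC`, which bears C1 and C9. The whole step is `CC(=O)[N-:4][N+:2](C)=[CH2:7].CO[C:1](C)=[CH2:9]>>CO[C@:1]1(C)[N:4](C(C)=O)[N:2](C)[CH2:7][CH2:9]1`. C7-C9 forms and N4-C1 forms, and the product `CO[C@@]1(C)CCN(C)N1C(C)=O` holds a five-membered ring with two adjacent nitrogen atoms. The arrangement treated is the endo one. Endo and exo go by the alkene's methyl group here, and not by its ether group.

Geometry comes before energy. The optimised saddle point, which carries a single imaginary frequency of 339i cm-1, shows a C7-C9 distance of 2.18 Å at the transition state. For this carbon-carbon contact, the forecast of 2.15 Å for C7-C9 was 0.03 Å too short, which counts as a hit. The other new contact appears in the same structure as an N4-C1 distance of 2.46 Å. The forecast of 2.60 Å for N4-C1 was 0.14 Å too long, which counts as a hit. For reference, the ring in its finished state has a C7-C9 distance of 1.53 Å at the product end of the path and an N4-C1 distance of 1.49 Å.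

How far the bonding has come is a separate question from the distances, and it needs a definition: bond orders are Wiberg bond orders in the IAO basis and charges are IAO charges, at B3LYP-D3(BJ)/def2-SVP. On that footing the calculation finds that the bond order of N4-C1 at the transition state, 0.18, is smaller than that of C7-C9, 0.38. The other two bonds that change show a bond order of 1.41 for C7-N2 at the transition state and a bond order of 1.47 for C9-C1. Expressed as progress, the two forming bonds have made 29% of their change in bond order on average. Regarding the place of the saddle point on the path, the blind forecast that the transition state would be early holds: the transition state is early. The motion along the imaginary mode is unevenly shared, in that C7-C9 makes up 82% of the stretching of the two forming bonds in the imaginary mode. Charge moves between the molecules as well: partner A has taken up 0.12 e of charge at the transition state. The frontier orbitals of the isolated molecules can be set beside this, and there the gap from the HOMO of partner A to the LUMO of partner B at B3LYP-D3(BJ)/def2-SVP, 7.0 eV, is larger than the gap from the HOMO of partner B to the LUMO of partner A at B3LYP-D3(BJ)/def2-SVP, 4.4 eV.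

The energies need a convention, stated once: barriers are counted from the complex of the two partners; unless something else is named they are given in electronic energy, in the gas phase, at ωB97M-V/def2-TZVP//B3LYP-D3(BJ)/def2-SVP. The reaction itself comes out with a -40.2 kcal/mol reaction energy in electronic energy between the minima at the two ends of the path at ωB97M-V/def2-TZVP//B3LYP-D3(BJ)/def2-SVP in the gas phase. A decomposition is available from the other starting point, the separated molecules, where the 15.3 kcal/mol of electronic energy to distort partner A, the 8.6 kcal/mol of electronic energy to distort partner B and the electronic interaction energy of -18.0 kcal/mol between them add up to the barrier of 5.9 kcal/mol in electronic energy above the separated molecules at B3LYP-D3(BJ)/def2-SVP in the gas phase. A continuum model was also tried from that starting point: going from the gas phase to a conductor-like polarizable continuum model of toluene at B3LYP-D3(BJ)/def2-SVP, in electronic energy, moves the barrier, counted from the separated molecules, by 0.7 kcal/mol, which counts as about the same. The height of the climb depends on the functional, as two further values from the complex illustrate. One is an 11.6 kcal/mol barrier in electronic energy above the complex of the two partners at PBE0-D3(BJ)/def2-TZVP//B3LYP-D3(BJ)/def2-SVP in the gas phase. Another is a 15.1 kcal/mol barrier in electronic energy above the complex of the two partners at ωB97X-D/def2-TZVP//B3LYP-D3(BJ)/def2-SVP in the gas phase. The reference treatment of this discussion yields a 15.0 kcal/mol barrier in electronic energy above the complex of the two partners at ωB97M-V/def2-TZVP//B3LYP-D3(BJ)/def2-SVP in the gas phase. Against that value, the blind forecast of 12.5 kcal/mol for the barrier in electronic energy above the complex of the two partners at ωB97M-V/def2-TZVP//B3LYP-D3(BJ)/def2-SVP in the gas phase was 2.5 kcal/mol too low.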